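`O[CH2:7][C:2]1([CH2:5][OH:3])CO1`

C2 sits in a three-membered ring with one other carbon and one oxygen, and it carries two hydroxymethyl groups. One of them is C5 with O3 on it, and O3 bears H3; the other is C7, which bears a hydroxyl group, H7 and a second hydrogen. The starting material is the single molecule `OCC1(CO)CO1`, and with labels on the reacting atoms the step is `O[CH2:7][C:2]1([CH2:5][OH:3])CO1>>O/[CH:7]=[C:2]1/CO1.[H][H].[O:3]=[CH2:5]`. Sorted by what happens to the bonds, this step stands with steps that start from one molecule, from two public data sets, recomputed at one level, in which likewise a hydrogen-hydrogen bond forms, a carbon-carbon bond breaks, a carbon-hydrogen bond breaks, a hydrogen-oxygen bond breaks, a carbon-carbon single bond becomes a double bond and a carbon-oxygen single bond becomes a double bond. Of a structure only the changing bonds, and which of them have an atom in common, decide on membership; 8 non-hydrogen atoms is the largest member's size. Keep straight what comes out: three molecules from this one. H7 leaves C7 as C7-H7 breaks, and H3 leaves O3 as O3-H3 breaks. H3-H7 forms, and those two atoms go off as molecular hydrogen, `[H][H]`. C5-C2 breaks, which separates the C5 hydroxymethyl group from the ring carbon. O3-C5 rises to a double bond, and C5 with its two hydrogens and O3 is formaldehyde, `[CH2:5]=[O:3]`. C2-C7 rises to a double bond, which gives `O/[CH:7]=[C:2]1/CO1`: the new double bond runs from the ring carbon C2 out to C7, and C7 now bears the hydroxyl group and a single hydrogen. At the saddle point the reacting atoms form a ring of six atoms: C7, C2, C5, O3, H3 and H7, in that sequence round the ring. The two barriers told here count from the minimum at the reactant end of the path; in this class one molecule passes through the saddle point; all at B3LYP-D3(BJ)/def2-SVP, geometries and harmonic frequencies too, as an ideal gas at 298.15 K and 1 atm. To reach a free energy of activation the electronic barrier is corrected for zero-point energy, for thermal enthalpy and, through minus the temperature times its change, for entropy. -8.5 kcal/mol: that is the correction of this step, whose barrier is 88.4 kcal/mol in electronic energy and 79.9 kcal/mol in free energy. The entropy term alone comes to -0.5 kcal/mol: a single molecule keeps its translation and nearly all its rotation on the way to the saddle point. In the 41 steps counted for this class the median correction is -7.5 kcal/mol, four in five from -8.7 kcal/mol to -5.5 kcal/mol; this step's correction lies inside that range. On a further step of the class take 7.5 kcal/mol off the electronic barrier and keep a margin of 2.0 kcal/mol: that held in at least four of five counted steps. 88.4 kcal/mol less 7.5 kcal/mol leaves 80.9 kcal/mol; computed: 79.9 kcal/mol; the gap, 1.0 kcal/mol, lies inside the margin. This step's electronic barrier is better taken from ωB97M-V/def2-TZVP, which on the same geometries gives 98.0 kcal/mol.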